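`N[C@H:8]1O[C@@H:2]1/[CH:5]=[NH+:4]\[CH2-:6]`

A: Start with the bonds. C8-C6 forms and C8-C2 breaks. That takes `N[C@H:8]1O[C@@H:2]1/[CH:5]=[NH+:4]\[CH2-:6]` to `N[CH:8]1O[CH:2]=[CH:5][NH:4][CH2:6]1`.

B: Let me read the labels. C8 and C2 are the two carbons of the three-membered ring, with the oxygen between them. C8 carries the amino group. C2 carries the chain that runs through C5 and N4 to C6.

A: Yes. In the drawing C6 has the negative formal charge and N4 the positive one. The oxygen keeps its bonds to C8 and to C2. The chain end is joined to C8 while the small ring opens, so a six-membered ring results in the product.

B: And the chain itself?

A: C5-N4 drops to a single bond. C2-C5 rises to a double bond. Both formal charges are gone in the product as drawn.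

B: Where were the structures optimised?

A: The saddle point and the minima on both sides come from B3LYP-D3(BJ)/def2-SVP. The other levels are single points on those structures.

B: Then the open questions. How high is the barrier? How does the number differ when the level is changed?

A: The convention comes before any energy: the level is B3LYP-D3(BJ)/def2-SVP in the gas phase and the energies are given in electronic energy, unless something else is named; a barrier is counted from the minimum at the reactant end of the path.

B: Take the shifts, one level at a time. What does removing the dispersion term do?

A: In the calculation, going from B3LYP-D3(BJ)/def2-SVP to B3LYP/def2-SVP//B3LYP-D3(BJ)/def2-SVP, in electronic energy in the gas phase, moves the barrier, counted from the minimum at the reactant end of the path, by 0.5 kcal/mol, which counts as about the same.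

B: And the other level?

A: There, going from B3LYP-D3(BJ)/def2-SVP to ωB97M-V/def2-TZVP//B3LYP-D3(BJ)/def2-SVP, in electronic energy in the gas phase, raises the barrier, counted from the minimum at the reactant end of the path, by 1.7 kcal/mol.

B: Now the barriers themselves, in the same order.

A: For this saddle point, with the saddle point and the minima on both sides kept as optimised at B3LYP-D3(BJ)/def2-SVP, the barrier in electronic energy above the minimum at the reactant end of the path in the gas phase comes to 35.4 kcal/mol at B3LYP-D3(BJ)/def2-SVP, 35.9 kcal/mol at B3LYP/def2-SVP and 37.1 kcal/mol at ωB97M-V/def2-TZVP.

B: What of the reaction energies between the two minima?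

A: The geometry's own level yields a reaction energy of -52.7 kcal/mol in electronic energy between the minima at the two ends of the path at B3LYP-D3(BJ)/def2-SVP in the gas phase.

B: The next one?

A: The single points give a reaction energy of -50.8 kcal/mol in electronic energy between the minima at the two ends of the path at B3LYP/def2-SVP//B3LYP-D3(BJ)/def2-SVP in the gas phase.

B: And the remaining level?

A: It comes out with a reaction energy of -56.9 kcal/mol in electronic energy between the minima at the two ends of the path at ωB97M-V/def2-TZVP//B3LYP-D3(BJ)/def2-SVP in the gas phase.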